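Which groups sit on the reacting atoms? The partner `[NH2+]=[C-:6][N:9]=[O:5]` is the same in both reactions: C6 carries an amino group and is bonded to N9, and N9 is bonded to O5. It meets either `[CH2:1]=[CH:4]C` or `[CH2:1]=[C:4](C)C`. In each alkene C1 is a methylene end and C4 is the carbon at the other end of the double bond. In the hydrogen member C4 carries one methyl group and one hydrogen, and in the methyl member it carries two methyl groups. The group that varies stands directly on C4, an atom that gains a bond. C4-C6 forms, C1-O5 forms, and the five-membered ring of `CC1(C)CON=C1N` closes.

What should the second methyl group do to the barrier? The forecaster pictured C6 and its amino group approaching a carbon flanked by two methyl groups. The forecaster reasoned that the extra methyl would also weaken the interaction of a strongly nucleophilic partner with the acceptor orbital of the alkene. The forecaster concluded that both effects would slow the cycloaddition. The forecaster expected the hydrogen member to have the lower barrier, and it guessed a size for the gap.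

The level is ωB97M-V/def2-TZVP//B3LYP-D3(BJ)/def2-SVP in the gas phase and the energies are given in electronic energy, unless something else is named; a barrier is counted from the complex of the two partners. The blind forecast that the hydrogen member would have the lower barrier holds: the barrier in electronic energy above the complex of the two partners at ωB97M-V/def2-TZVP//B3LYP-D3(BJ)/def2-SVP in the gas phase for the hydrogen member, 14.1 kcal/mol, is lower than that for the methyl member, 15.9 kcal/mol. Set side by side, the barrier in electronic energy above the complex of the two partners at ωB97M-V/def2-TZVP//B3LYP-D3(BJ)/def2-SVP in the gas phase of the methyl member lies 1.8 kcal/mol above that of the hydrogen member. On the size of that gap, the blind forecast of 2.5 kcal/mol for the gap by which the hydrogen member would lie below the other, both barriers taken in electronic energy above the complex of the two partners at ωB97M-V/def2-TZVP//B3LYP-D3(BJ)/def2-SVP in the gas phase, came out 0.7 kcal/mol too large, which counts as a hit.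

What do the two transition states look like? In each the reacting atoms form a ring of five atoms. The varied group stands on C4. The bond to ask about next is C4-C6. The optimised structures show 2.28 Å for C4-C6 and 2.33 Å for C1-O5 at the transition state of the hydrogen member, beside 2.28 Å for C4-C6 and 2.29 Å for C1-O5 at the transition state of the methyl member. By bond order is meant the Wiberg bond order in the IAO basis, at B3LYP-D3(BJ)/def2-SVP. The two members are about the same in the C4-C6 distance, the share of its change in bond order that C4-C6 has made and the share of its change in bond order that C1-O5 has made, all at the transition state.

What of C1-O5, at the methylene end? C1-O5 at the transition state of the hydrogen member, 2.33 Å, is longer than that bond at the transition state of the methyl member, 2.29 Å. The transition state is early in both members.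

Where does the step end? The reaction energy in electronic energy between the minima at the two ends of the path at ωB97M-V/def2-TZVP//B3LYP-D3(BJ)/def2-SVP in the gas phase for the methyl member, -53.0 kcal/mol, is higher than that for the hydrogen member, -54.1 kcal/mol.

One more pair of barriers stands beside these. The hydrogen member has an 11.3 kcal/mol barrier in electronic energy above the complex of the two partners at B3LYP-D3(BJ)/def2-SVP in the gas phase for the hydrogen member. The methyl member has a 13.0 kcal/mol barrier in electronic energy above the complex of the two partners at B3LYP-D3(BJ)/def2-SVP in the gas phase for the methyl member.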